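`[cH:9]1[c:10](-[c:7]2[c:2]3[n:3]c(C)c(=O)n([C@H](CC)C4CC4)c3nc[cH:4]2)[c:6](cc(c1Cl)OC)[CH3:8]` From the ethyl end, the chain runs through a carbon bearing a cyclopropyl ring to a ring nitrogen of a fused bicycle, whose pyridine ring reaches C7. Across the bond C7-C10 stands a benzene ring carrying a methoxy group and a chlorine, and this bond is the moving part. What happens here is a rotation about the bond that joins two aromatic rings, through the flat form. Next to the axis, C2 belongs to a fused ring, C4 bears a hydrogen, C6 bears a methyl group and C9 bears a hydrogen. Going through the plane brings C2 past C9 and C4 past C6. Behind both energies and geometries stands a neural network potential, OrbMol v2.

The forecaster read the moving bond as joining a pyridine ring to a benzene ring with a single true ortho group, the methyl on C6, and mistakenly took the chlorine to stand too far out to buttress the hydrogen on C9, though it sits on the very next carbon, in the buttressing position. On the bicycle side, the plain hydrogen on C4 and the open peri position at C2, whose neighbour N3 carries a lone pair and no hydrogen, suggested an ortho-methyl biaryl and not a hindered atropisomer. A moderate twist at the start seemed likely, relieving the methyl against both flanks while keeping some conjugation. In the flat form, the forecaster took the methyl squeezing past the hydrogen on C4 to supply most of the barrier, eased by methyl rotation and by angles splaying towards the open N3 side. The hydrogen on C9, polarised by the chlorine, was judged mildly attracted to the lone pair of N3, a far kinder contact than hydrogen against hydrogen. With some conjugation regained on flattening, the forecaster placed the barrier slightly below that of a simple ortho-methyl biphenyl.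

The angle between the two ring planes is about 60° in the form it leaves, 0° at the saddle point and about 60° in the form it reaches. For the twist at the start the guess, 60°, equals what was computed. The potential mimics ωB97M-V with def2-TZVPD. The dihedral angle C2-C7-C10-C6 is 180° at the transition state. Where C2 passes C9, N3···H9 closes to 1.96 Å at the saddle. On the edge where C4 faces C6, the closest contact at the transition state is H4···H8 at 1.91 Å. A second flat form, C2 beside C6, was left out. At the transition state C7-C10 stands at 1.51 Å; it is 1.49 Å in the form it leaves and 1.49 Å in the form it reaches. In the form it leaves the angle C7-C10-C6 is 122°, at the transition state 125°, in the form it reaches 122°. Barriers count from the first minimum, in gas-phase electronic energy, where nothing else is named. The path crosses a saddle point 12.6 kcal/mol above the start in electronic energy and carries a barrier of 14.4 kcal/mol in free energy at 298 K, low modes after Grimme. The path was followed from one initial conformer. For the barrier in electronic energy the forecast came to 6.5 kcal/mol, 6.1 kcal/mol too low. End minus start comes to 0.0 kcal/mol in electronic energy, and the two count as level. In free energy at 298 K, the end minus the start is 0.1 kcal/mol.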